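`C[Si](C)(C)O[C:4]1=[C:3](C)[O:6][C:9](=[O:7])[C:8]1=[O:1]`

Question: which bonds change between the labelled atoms in this reaction, and what does each reacting atom bear on either side of the arrow?

Answer: as drawn, a methyl group sits on C3 and a trimethylsilyloxy group on C4, these two carbons are joined by a double bond, and next to C4 stand C8 with its oxygen O1 and then C9 with its oxygen O7: `C[Si](C)(C)O[C:4]1=[C:3](C)[O:6][C:9](=[O:7])[C:8]1=[O:1]>>C[Si](C)(C)O[C:4]([C:3](C)=[O:6])=[C:8]=[O:1].[C-:9]#[O+:7]`. The step drawn here, read from left to right, is a loss of carbon monoxide from a furan-2,3-dione to an alpha-oxoketene.

The reactant `C[C:3]1=[C:4](O[Si](C)(C)C)[C:8](=[O:1])[C:9](=[O:7])[O:6]1` is a five-membered ring of C3, C4, C8, C9 and O6. O6 is the one oxygen in the ring and is bonded to C3 and C9. C8 and C9 are neighbouring carbonyl carbons: C8 stands between C4 and C9, and C9 stands between C8 and O6. The drawing shows no formal charge in this molecule.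

Two bonds break, O6-C9 and C9-C8. Both are bonds of C9, so C9 is cut out of the ring with O7 as one unit, and the other four ring atoms remain as an open chain from O6 to C8. No bond forms between atoms that were apart in the reactant. In the chain, O6-C3 rises to a double bond, which makes C3 a ketone carbon bearing its methyl group, O6 and C4. C4-C3 drops to a single bond. C8-C4 rises to a double bond, and C4 now bears the trimethylsilyloxy group, C3 and C8, while C8 has double bonds to C4 and O1. This ketene unit is what is new in `CC(=O)C(=C=O)O[Si](C)(C)C`. At the other fragment, C9-O7 rises to a triple bond, and `[C-:9]#[O+:7]` is drawn with a formal negative charge on C9 and a formal positive charge on O7.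

Both barriers count from the reactant at its lowest located minimum, at B3LYP-D3(BJ)/def2-SVP, with geometries and harmonic frequencies of that level, as an ideal gas at 298.15 K and 1 atm; in this class one molecule passes through the saddle point. The Gibbs free energy of activation is the electronic barrier plus the changes in zero-point energy and thermal enthalpy, plus the entropy term, which is minus the temperature times the change in entropy. This reaction's barrier: 36.7 kcal/mol in electronic energy, 31.9 kcal/mol in free energy; the correction is -4.8 kcal/mol. The entropy term alone comes to -2.4 kcal/mol: a single molecule keeps its translation and nearly all its rotation on the way to the saddle point. Four in five of 313 counted reactions of the class show a correction from -4.5 kcal/mol to -3.2 kcal/mol, median -4.0 kcal/mol; here it lies under that range. For a further reaction of the class: its electronic barrier less 4.0 kcal/mol, margin 0.8 kcal/mol: enough in at least four of five counted reactions. Here: 36.7 kcal/mol less 4.0 kcal/mol leaves 32.7 kcal/mol, against 31.9 kcal/mol computed: 0.8 kcal/mol apart, inside the margin; the margin is the longer of that range's two sides from the median, so a reaction beyond the end nearer the median can still lie inside it.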